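`C[N+:7](=[CH2:5])[CH2-:4].C[C:2]#[CH:6]>>C[N:7]1[CH2:5][CH:6]=[C:2](C)[CH2:4]1`

`C=C/[CH:5]=[N+:7](\C)[CH2-:4].C[C:2]#[CH:6]>>C=C[C@H:5]1[N:7](C)[CH2:4][C:2](C)=[CH:6]1`

The pair shown is made of two reactions of a single class: from left to right as drawn, a 1,3-dipolar cycloaddition of an azomethine ylide to an alkyne each time.

The single change between the two structures stands at C5: one hydrogen atom on C5 in the hydrogen member is a vinyl group in the vinyl member. In each member the left-hand side holds two molecules: an azomethine ylide, with C5 doubly bonded to the positively charged N7 and a negatively charged C4 on N7, and an alkyne with the triple bond C6-C2. The right-hand side holds one neutral molecule, a five-membered ring of N7, C5, C6, C2 and C4. It has two bonds that the left-hand side lacks, C5-C6 and C4-C2. C5-N7 drops to a single bond, and C6-C2 drops to a double bond. The vinyl group stands directly on C5, an atom whose bonds change, on both sides: on the left at the carbon end of C5-N7, on the right on a ring carbon bonded to N7 and C6.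

One definition serves both members: right-hand side less left-hand side, taken between the separate, relaxed molecules of the two sides; only the kind of energy changes; level and medium stay B3LYP-D3(BJ)/def2-SVP and the gas phase; a difference of 1.0 kcal/mol or less is too close to call; above that, the lower reaction energy is the more negative or less positive one; reactants and products keep the structures optimised at B3LYP-D3(BJ)/def2-SVP, where their harmonic frequencies are computed as well; in the free energies the temperature is 298.15 K and each molecule is an ideal gas at 1 atm; where two molecules become one, the free motion of two is traded for vibration in one, and the entropy so lost puts the reaction energy in free energy above the electronic one.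

The hydrogen member's reaction energy in electronic energy amounts to -84.8 kcal/mol, the vinyl member's to -76.5 kcal/mol; the hydrogen member's reaction energy is the lower of the two, by 8.3 kcal/mol.

For the reaction energy in free energy the calculation returns -66.9 kcal/mol for the hydrogen member and -59.6 kcal/mol for the vinyl member, so that the hydrogen member lies 7.3 kcal/mol lower.

The vinyl member's reaction energy less the hydrogen member's equals the energy of an exchange on paper, in which the vinyl member's reaction runs forwards and the hydrogen member's backwards.

Between electronic energy and free energy the shifts in reaction energy are +17.9 kcal/mol for the hydrogen member, +16.9 kcal/mol for the vinyl member; the difference was +8.3 kcal/mol and becomes +7.3 kcal/mol: a change of 1.0 kcal/mol.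

The count for this class covers 545 pairs built from 374 reactions: signs aside, the median is 17.7 kcal/mol for a reaction energy's shift and 0.7 kcal/mol for a difference's change, and 1.6 kcal/mol bounds the change in eight pairs out of ten; for the 468 pairs that can be ranked in electronic energy, the ranking in free energy is the same in 429, reversed in none and too close to call in 39; this pair is part of that count.

If a further pair from the class is to be judged, take the difference as it stands in electronic energy and use that value in free energy: eight pairs out of ten stay within 1.6 kcal/mol; the lower member stays the lower in 429 of 468 pairs that can be ranked; single reaction energies are shifted at least twice as much, 17.7 kcal/mol against 0.7 kcal/mol in the median; whether the harmonic treatment is right in itself, these counts do not say.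

This pair: a change of 1.0 kcal/mol in the difference, within the 1.6 kcal/mol that covers eight pairs in ten; the ranking is the same both times: the hydrogen member lies lower in electronic energy and in free energy.

How often such an estimate holds was counted on some computed cases of the class; for further cases it may hold less often.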